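`O=C1CC[N+:3](=[CH2:2])[N-:1]1.O=C[CH:5]=[CH2:6]>>O=C[C@@H:5]1[N:1]2C(=O)CC[N:3]2[CH2:2][CH2:6]1`

`O=C1CC[N+:3](=[CH2:2])[N-:1]1.C[CH:5]=[CH2:6]>>C[C@@H:5]1[N:1]2C(=O)CC[N:3]2[CH2:2][CH2:6]1`

The two reactions shown share their class: either one, taken from left to right as drawn, is a 1,3-dipolar cycloaddition of an azomethine imine to an alkene.

The formyl member and the methyl member have the same molecule on the left-hand side, `O=C1CC[N+:3](=[CH2:2])[N-:1]1`: a five-membered ring with N1 and N3 side by side, a carbonyl carbon on N1, and a methylene end, C2, double-bonded to N3. N3 carries the plus charge and N1 the minus charge. Beside it stands an alkene with C5 double-bonded to C6, and C6 is a methylene end: `O=C[CH:5]=[CH2:6]` in the formyl member, `C[CH:5]=[CH2:6]` in the methyl member. The right-hand side of each reaction is one neutral molecule with two five-membered rings that share the bond between the two nitrogens. Two bonds are new there: C2-C6 forms and N1-C5 forms. C2-N3 drops to a single bond, C6-C5 drops to a single bond, and the charges on N1 and N3 are gone. The one group changed is the formyl group of the formyl member, which is a methyl group in the methyl member. On both sides it stands directly on C5, an atom whose bonds change. On the left-hand side its carbon neighbour in the alkene is C6; on the right-hand side C5 is a ring carbon bonded to both N1 and C6.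

Two reaction energies within 1.0 kcal/mol of each other are too close to call; otherwise the more negative one is named as the lower; the reaction energies compared are electronic ones, for the gas phase; structures are not part of the comparison: reactants and products are those optimised at B3LYP-D3(BJ)/def2-SVP for both levels; both reaction energies are defined alike: the difference between the separate, relaxed molecules of the two sides, with the left-hand side subtracted.

For the reaction energy at B3LYP-D3(BJ)/def2-SVP the calculation returns -40.1 kcal/mol for the formyl member and -44.6 kcal/mol for the methyl member; the methyl member's reaction energy is the lower of the two, by 4.5 kcal/mol.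

At ωB97M-V/def2-TZVP the reaction energy of the formyl member is -42.5 kcal/mol and that of the methyl member -46.7 kcal/mol: a difference of 4.2 kcal/mol, and the methyl member lies lower.

Subtracting the formyl member's reaction energy from the methyl member's gives the energy of a formal exchange: the methyl member's reaction forwards, the formyl member's backwards.

On going from B3LYP-D3(BJ)/def2-SVP to ωB97M-V/def2-TZVP the reaction energy of the formyl member shifts by -2.4 kcal/mol, the one of the methyl member by -2.1 kcal/mol; the difference was -4.5 kcal/mol and becomes -4.2 kcal/mol: a change of 0.3 kcal/mol.

Within the class (288 counted pairs from 303 reactions), the median shift of a reaction energy is 2.0 kcal/mol in size, the median change of a difference 0.5 kcal/mol; eight in ten differences change by 1.0 kcal/mol or less; a lower member is named at B3LYP-D3(BJ)/def2-SVP in 200 pairs; at ωB97M-V/def2-TZVP that member stays lower in 180, gives way in none, and the call is too close in 20; this pair is one of the pairs counted for the class.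

If a further pair from the class is to be judged, the difference at ωB97M-V/def2-TZVP can be put equal to the one at B3LYP-D3(BJ)/def2-SVP, a rule that is off by 1.0 kcal/mol or less eight times out of ten; the ranking is kept in 180 of 200 ranked pairs; one reaction energy alone shifts by 2.0 kcal/mol in the median, at least double the 0.5 kcal/mol of a difference; agreement between the two settings is counted; the accuracy of either level is a separate matter.

This pair's own difference changes by 0.3 kcal/mol between the two settings, within the rule's 1.0 kcal/mol; and the methyl member keeps the lower reaction energy from B3LYP-D3(BJ)/def2-SVP to ωB97M-V/def2-TZVP.

How often such an estimate holds was counted on some computed cases of the class; for further cases it may hold less often.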